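I look at the two reactants, `CO[CH:3]([NH2:4])[CH2:2]O` and `[NH:1]=[CH2:5]`, and I begin where the forecaster began. The forecaster pictured a single group transfer running through one ring of six reacting atoms. It reasoned that H4 would bridge the two nitrogens. It reasoned also that C2 would be shared between its old partner and its new one.

I check that against the drawing. C3 carries the methoxy group, N4 and C2. N4 carries H4. C2 carries the hydroxyl group. The second reactant is only N1 and C5, joined by a double bond. The products are `[H]/[N:4]=[CH:3]\OC` and `O[CH2:2][CH2:5][NH2:1]`. I list the changes. C2-C5 forms. N1-H4 forms. C2-C3 breaks. H4-N4 breaks. I count the ring: C2, C3, N4, H4, N1, C5. Six atoms. Good.

Now the height, as the forecaster saw it. The forecaster reasoned that breaking a carbon-carbon bond and rebuilding it in the same motion as a hydrogen shift should be costly in the gas phase. It thought that nitrogen as giver and taker of the hydrogen would ease the cost somewhat. It thought that the methoxy group would ease it again. It expected the carbon transfer to remain the dominant cost.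

Next, the position. The forecaster argued that the same kinds of bonds stand on both sides, so the step should be close to thermoneutral. The forecaster concluded that the transition state should therefore be central. It expected the forming carbon-carbon contact to be long there. It expected the hydrogen to sit roughly in the middle between the two nitrogens.

That is the forecast. I turn to the saddle point itself, geometry before anything else. There the calculation gives lengths of 2.35 Å for C2-C5 and 1.52 Å for N1-H4 and 2.50 Å for C2-C3 and 1.12 Å for H4-N4 at the transition state. The hydrogen, which the forecaster expected roughly in the middle, sits nearer to N4.

I want bond orders beside the lengths, and I fix what the words mean: the charges are IAO charges and the bond orders are of Wiberg's kind, in the IAO basis, at B3LYP-D3(BJ)/def2-SVP on the data set's geometries. For the two forming bonds, the bond order of C2-C5 at the transition state, 0.33, is larger than that of N1-H4, 0.27. For the two breaking bonds, the bond order of C2-C3 at the transition state, 0.26, is smaller than that of H4-N4, 0.63. The two bonds that only change order come next. The calculation gives a C3-N4 bond order of 1.46 at the transition state and a C5-N1 bond order of 1.65.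

How far has each bond come? On the breaking pair: C2-C3 has made 73% of its change in bond order, and H4-N4 has made 32% of its change in bond order. On the forming pair: C2-C5 has made 34% of its change in bond order, and N1-H4 has made 29% of its change in bond order. I set the carbon-carbon bonds side by side: at the transition state, C2-C3 is further along than C2-C5. For the whole ring, on average the four forming and breaking bonds stand at 42% of their change in bond order at the transition state. The calculation also gives a synchronicity of 0.75 at the transition state.

What sits on the migrating carbon and its neighbour? The calculation gives C2 with a charge of -0.32 e at the transition state and C3 with a charge of 0.25 e.

Now I need energies, and I state the convention once: what follows is electronic energy at B3LYP-D3/TZVP in the gas phase wherever nothing else is named, with each barrier counted from the separate reactants, each as the data set optimised it on its own. Bond orders and charges are ours, at B3LYP-D3(BJ)/def2-SVP on the geometries of the RGD1 data set; the energies are that set's own, at B3LYP-D3/TZVP; the set assigned the saddle point to this reaction with a trained classifier, and it reports no path followed from it at a DFT level. The calculation gives a 64.3 kcal/mol barrier in electronic energy at B3LYP-D3/TZVP in the gas phase (above the separate reactants, each as the data set optimised it on its own). Between the two sides it gives a reaction energy in electronic energy at B3LYP-D3/TZVP in the gas phase (between the molecules of the two sides, each as the data set optimised it on its own) that comes to -10.1 kcal/mol. At this level the calculation puts the step further downhill than the forecaster's guess of close to thermoneutral. For the way back it gives a reverse barrier of 74.4 kcal/mol in electronic energy at B3LYP-D3/TZVP in the gas phase (above the separate products, each as the data set optimised it on its own).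

Now the verdicts, item by item. On the position of the saddle point: the blind forecast that the transition state would be central holds: this is a central transition state. On the new carbon-carbon contact: the blind forecast of 2.20 Å for C2-C5 at the transition state is 0.15 Å shorter than the calculated value and counts as a hit. On the hydrogen and its new nitrogen: the forecast of 1.35 Å for N1-H4 is 0.17 Å shorter than the calculated value. On the height: the blind forecast of 40.0 kcal/mol for the barrier in electronic energy at B3LYP-D3/TZVP in the gas phase (above the separate reactants, each as the data set optimised it on its own) lies 24.3 kcal/mol under the calculated value. A second calculation, at the more reliable ωB97M-V/def2-TZVP//B3LYP-D3(BJ)/def2-SVP and with each molecule at its lowest located minimum, gives this step a forward barrier of 76.0 kcal/mol.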